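Bonds to make and break in `O=[C:6]=[CH:8]F.C1C[CH:2]=[CH:4]O1>>O=[C:6]1[C@@H:8](F)[C@H:4]2OCC[C@@H:2]12`: C8-C4 and C6-C2 form, while C8-C6 and C2-C4 each drop to a single bond. The step drawn here, read from left to right, is a [2+2] cycloaddition of a ketene with an alkene to a cyclobutanone. Two molecules stand on the left. One is fluoroketene, `O=[C:6]=[CH:8]F`: C6 is the central ketene carbon, doubly bonded to oxygen, and C8 is the end carbon, carrying fluorine and hydrogen. The other is dihydrofuran, `[CH:2]1=[CH:4]OCC1`, a five-membered ring with one oxygen and one carbon-carbon double bond, C2-C4. Of those two alkene carbons, C4 carries the ring oxygen and C2 a ring methylene. Note which ends meet: C8-C4 joins the fluorine-bearing carbon to the oxygen-bearing carbon, and C6-C2 joins the carbonyl carbon to the methylene-bearing carbon. One molecule stands on the right, the bicycle `O=[C:6]1[C@@H:8](F)[C@H:4]2OCC[C@@H:2]12`. Its four-membered ring runs through C6, C8, C4 and C2 and shares the C2-C4 edge with the five-membered ring. The drawing gives a definite configuration at C8, C4 and C2. Everything here is at B3LYP-D3(BJ)/def2-SVP in the gas phase, the geometries and harmonic frequencies too; both reaction energies are taken between the separate, relaxed molecules of the two sides, the reactant side's energy being taken off the product side's; the class is one in which two molecules become one; 298.15 K, every species an ideal gas at 1 atm. The electronic reaction energy of this step, -39.5 kcal/mol, becomes -22.1 kcal/mol in free energy: the correction amounts to +17.4 kcal/mol. Two molecules end as one, so free motion has turned into vibration: the entropy term alone comes to +14.4 kcal/mol; the rest of the correction, +3.0 kcal/mol, is zero-point energy and thermal enthalpy. Over 22,021 computed steps of every class in which two molecules become one (up to 28 non-hydrogen atoms), the median of the corrections is +18.1 kcal/mol and four in five fall between +16.1 kcal/mol and +19.7 kcal/mol; for a similar step of a class not counted here: add 18.1 kcal/mol to its electronic reaction energy; margin 2.0 kcal/mol. That margin comes from the classes counted, most of them cycloadditions, and does not hold for every class: many steps that join two molecules add only about 15 kcal/mol. Within the class, over 85 counted steps, the correction has its median at +17.1 kcal/mol; +16.0 kcal/mol to +18.3 kcal/mol holds four of five; the step told here stands inside that range. Knowing the class sharpens the estimate: add 17.1 kcal/mol to the electronic reaction energy of a further step to reach the one in free energy, margin 1.2 kcal/mol, as far as that range reaches from the median; what the margin covers is the correction's spread, not the error of a reaction energy. Worked on this step, the rule by the count of molecules gives -21.4 kcal/mol; computed: -22.1 kcal/mol; 0.7 kcal/mol apart, inside the count's margin of 2.0 kcal/mol. The class's rule, worked likewise: -39.5 kcal/mol plus 17.1 kcal/mol gives -22.4 kcal/mol, 0.3 kcal/mol from the computed -22.1 kcal/mol, inside the class's margin of 1.2 kcal/mol; the nearer estimate is the class's.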